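In `CC(C)C[C:2]1=[CH:7][CH2:9][C:6](=O)[O:8][C@H:4]1C>>CC(C)C/[C:2]([CH:7]=[CH2:9])=[CH:4]/C.O=[C:6]=[O:8]`, the bonds to break are C9-C6 and C4-O8, and no bond forms between atoms that were apart. The step drawn here, read from left to right, is a retro-hetero-Diels-Alder loss of carbon dioxide from a 3,6-dihydro-2-pyranone to a diene.

What does the reactant look like around those bonds? Its six-membered ring runs C2, C7, C9, C6, O8, C4 and back to C2, with a double bond between C2 and C7. C6 is the carbonyl carbon of a cyclic ester and also bears the ring oxygen O8. C9 is a methylene group between C7 and C6. C4 carries a methyl group and a hydrogen and is the stereocentre of the ring, and C2 carries the isobutyl group.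

What becomes of the two fragments? C6 leaves with O8 and its carbonyl oxygen as carbon dioxide, and O8-C6 rises to a double bond. The other four ring carbons form the diene: C9-C7 rises to a double bond, C2-C4 rises to a double bond, and C7-C2 drops to a single bond.

How is the new double bond at C4 drawn? The methyl group on C4 stands trans to the isobutyl group on C2 across C2-C4.

The geometries are those optimised in the gas phase, and a solvent model enters by single-point energies on them; each barrier stands above the reactant at its lowest located minimum; the level is B3LYP-D3(BJ)/def2-SVP throughout, and the kind of energy is electronic.

This step has a barrier of 42.8 kcal/mol in the gas phase and one of 41.6 kcal/mol in a conductor-like polarizable continuum model of toluene; that makes a shift of -1.2 kcal/mol.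

Looking at all 493 counted steps of this class, eight of ten shifts lie from -2.2 kcal/mol to -0.4 kcal/mol, around a median of -1.2 kcal/mol; this step belongs to those counted and lies within that span.

As for a further step of this class, its barrier in the gas phase less 1.2 kcal/mol stands for the one in the conductor-like model of toluene, the margin being 1.0 kcal/mol, the span's greatest distance from the median; the margin is as wide as the shift scatters in the class and says nothing of a model's accuracy; with 1.0 kcal/mol of margin on 1.2 kcal/mol, eight cases of ten share the sign of the shift, while its size runs from -2.2 kcal/mol to -0.4 kcal/mol.

For the step at hand, 42.8 kcal/mol less 1.2 kcal/mol gives 41.6 kcal/mol, the very value computed in the conductor-like model of toluene, to the tenth; the barrier in the gas phase, left as it is, lies 1.2 kcal/mol from the value computed in the conductor-like model of toluene. On the same geometries the more reliable ωB97M-V/def2-TZVP gives this step a gas-phase barrier of 50.1 kcal/mol.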